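Question: which bonds change, and between which atoms, in the step `C[N:2]1[C:6](=[O:8])[C:7](=[O:10])[CH:1]=[C:4]1c1ccc(-c2ccoc2)cc1>>C/[N:2]=[C:4](\c1ccc(-c2ccoc2)cc1)[CH:1]=[C:7]=[O:10].[C-:6]#[O+:8]`, and what sits at those atoms?

The step drawn here, read from left to right, is a loss of carbon monoxide from a pyrrole-2,3-dione to an imidoylketene.

The reactant holds a ring of five atoms: N2, C6, C7, C1 and C4, in that order, with the N2-C4 bond closing it. N2 carries a methyl group as its one substituent outside the ring. C6 is a carbonyl carbon, bonded to N2 and C7 and joined to O8 by a double bond. C7 is a second carbonyl carbon, bonded to C6 and C1 and joined to O10 by a double bond, so the two carbonyl groups stand on neighbouring ring atoms. C1 bears one hydrogen and is joined to C4 by the one carbon-carbon double bond of the ring. C4 bears the aryl group, a phenyl ring with a furyl ring at its para position. Neither of these two rings has a bond that changes.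

Two bonds break, N2-C6 and C6-C7, and these are the two single bonds of C6. C6 leaves with O8 as carbon monoxide, and C6-O8 rises to a triple bond. The ring of five atoms is opened. N2-C4 rises to a double bond, C1-C4 drops to a single bond, and C7-C1 rises to a double bond. The new open chain has an imine at one end, where C4 bears the aryl group and N2 the methyl group, and a ketene at the other, where C7 bears C1 and O10 through two double bonds.

The geometries come from B3LYP-D3(BJ)/def2-SVP; the barriers, electronic energies in the gas phase, count from the reactant at its lowest located minimum. From M06-2X/def2-TZVP to ωB97M-V/def2-TZVP this step's barrier goes from 43.5 kcal/mol to 43.5 kcal/mol: by 0.0 kcal/mol. Of its class 84 steps are computed alike: for them that move has a median of +0.1 kcal/mol, and eight of ten lie between -0.3 kcal/mol and +0.5 kcal/mol: this step lies inside that span. Between M06-2X/def2-TZVP and ωB97M-V/def2-TZVP the class's median move is small, +0.1 kcal/mol: on a next step of this class computed alike it is the allowance that counts: 0.4 kcal/mol around the barrier at M06-2X/def2-TZVP with the median added, as in eight of ten or more of these steps. On this step itself 43.5 kcal/mol with the median added gives 43.6 kcal/mol, 0.1 kcal/mol from the 43.5 kcal/mol at ωB97M-V/def2-TZVP: within that allowance.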